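Read from the drawn structures, the reactant `C/[CH:8]=[C:4](C)\[C:3](N)=[CH:7]/O` is a chain of four carbons, C8, C4, C3 and C7, with double bonds drawn between C8 and C4 and between C3 and C7. The end carbon C8 carries a methyl group and a hydrogen, and the other end carbon C7 carries a hydroxyl group and a hydrogen. Of the two inner carbons, C4 bears a methyl group and C3 an amino group. The product `C[CH:8]1[C:4](C)=[C:3](N)[CH:7]1O` holds the same four carbons in a ring of four atoms.

Setting the two drawings side by side gives the bond changes. C7-C8 forms and makes the ring. C3-C7 drops to a single bond. C4-C8 drops to a single bond. C3-C4 rises to a double bond. All four reacting atoms are substituted, and no atom outside the four changes its bonding.

What would one anticipate from the structures alone? The forecaster reasoned that the two end carbons should twist in the same sense as they reach toward one another. It reasoned that such a ring closure should be costly, since conjugation would be given up while a bent four-membered ring is built. The forecaster thought that the amino and methyl groups would stabilise the open chain somewhat more than the forming ring, and that the hydroxyl group on C7 could ease bond formation slightly. On balance it expected a barrier typical of unassisted closures of this kind, which the donor groups should push slightly downward. For the new bond the forecaster expected a long distance, since the ends would have rotated only partly; it thought the groups on the two ends would stretch the distance a little further.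

The geometry of the saddle point comes next, where the calculation gives C7-C8 measuring 2.26 Å at the transition state. On that distance, the forecast of 2.12 Å for C7-C8 came out 0.14 Å too short, which counts as a hit. How far has the bonding changed at this separation? For what is counted, the charges are IAO charges and the bond orders are of Wiberg's kind, in the IAO basis, at B3LYP-D3(BJ)/def2-SVP on the data set's geometries. The calculation gives a C7-C8 bond order of 0.50 at the transition state, and C7-C8 has made 52% of its change in bond order. Within the old chain it finds a C3-C7 bond order of 1.24, a C3-C4 bond order of 1.44 and a C4-C8 bond order of 1.32. The two joining carbons carry a charge of 0.03 e on C7 and a charge of -0.14 e on C8. As to where this geometry stands between the two sides, the saddle point is central.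

The remaining question is one of energy, and for the convention, barriers are counted from the reactant as the data set optimised it on its own; unless something else is named they are given in electronic energy, in the gas phase, at B3LYP-D3/TZVP. The energies are the RGD1 data set's own, at B3LYP-D3/TZVP; the set assigned the saddle point to this reaction with a trained classifier and reports no path followed from it at a DFT level; bond orders and charges are ours, at B3LYP-D3(BJ)/def2-SVP on the data set's geometries. The calculation gives a barrier of 44.1 kcal/mol in electronic energy at B3LYP-D3/TZVP in the gas phase (above the reactant as the data set optimised it on its own). On this height, the blind forecast of 39.0 kcal/mol for the barrier in electronic energy at B3LYP-D3/TZVP in the gas phase (above the reactant as the data set optimised it on its own) came out 5.1 kcal/mol too low. Comparing the two sides, the calculation gives a reaction energy of 1.4 kcal/mol in electronic energy at B3LYP-D3/TZVP in the gas phase (between the molecules of the two sides, each as the data set optimised it on its own). For the opening of the ring back to the chain it gives a reverse barrier of 42.7 kcal/mol in electronic energy at B3LYP-D3/TZVP in the gas phase (above the product as the data set optimised it on its own).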